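`C[C@H:5]1[CH:1]=[C:4](Cl)[CH2:6][C:9](=O)[O:2]1>>C/[CH:5]=[CH:1]\[C:4](Cl)=[CH2:6].O=[C:9]=[O:2]`

`C[C@H:5]1[CH:1]=[C:4](c2cc(F)cc(F)c2)[CH2:6][C:9](=O)[O:2]1>>C/[CH:5]=[CH:1]\[C:4](c1cc(F)cc(F)c1)=[CH2:6].O=[C:9]=[O:2]`

As drawn, from left to right, either reaction is a retro-hetero-Diels-Alder loss of carbon dioxide from a 3,6-dihydro-2-pyranone to a diene.

The chloro member and the 3,5-difluorophenyl member share one ring skeleton and one set of reacting atoms. Each reactant is a six-membered ring of five carbon atoms and one oxygen atom, and it holds an ester group, a methyl-bearing stereocentre and one carbon-carbon double bond. Going round the ring, C5 carries the methyl group and is bonded to O2 and C1. C1 is double-bonded to C4, C4 is bonded to the methylene carbon C6, C6 is bonded to the carbonyl carbon C9, and C9 is bonded to the ring oxygen O2.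

In both reactions, C6-C9 and C5-O2 break, and no bond forms between atoms that were unbonded. C6-C4 rises to a double bond, as does C1-C5, while C4-C1 drops to a single bond. O2-C9 rises to a double bond.

The one group that is changed sits on C4: a chlorine atom in the chloro member and a 3,5-difluorophenyl ring in the 3,5-difluorophenyl member. C4 is the end of neither breaking bond. It stands next to C6, an end of C6-C9, and it is the atom shared by C6-C4 and C4-C1.

The products of each reaction are carbon dioxide, which contains C9 and O2, and an open-chain diene. In that diene, C6 is a methylene end, C4 bears the changed group, and C5 bears the methyl group.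

Which barrier is the lower is said only for gaps over 1.0 kcal/mol; every barrier below is an electronic energy in the gas phase; both members' barriers are counted from the reactant at its lowest located minimum; both levels use one set of geometries, optimised at B3LYP-D3(BJ)/def2-SVP.

The chloro member's barrier stands at 41.9 kcal/mol and the 3,5-difluorophenyl member's at 43.0 kcal/mol at B3LYP-D3(BJ)/def2-SVP; between the two lies a gap of 1.1 kcal/mol, the chloro member being the lower.

At B3LYP-D3(BJ)/def2-TZVP one finds a barrier of 39.3 kcal/mol for the chloro member and of 40.0 kcal/mol for the 3,5-difluorophenyl member, a gap of 0.7 kcal/mol: too close to call.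

With the change of level the chloro member's barrier moves by -2.6 kcal/mol and the 3,5-difluorophenyl member's by -3.0 kcal/mol; the gap, the 3,5-difluorophenyl member's barrier less the chloro member's, goes from +1.1 kcal/mol to +0.7 kcal/mol: a move of 0.4 kcal/mol.

Over 387 counted pairs, made of 306 reactions of this class, a barrier's move has a median size of 3.0 kcal/mol, a gap's move one of 0.4 kcal/mol, and eight of ten gaps move by no more than 0.8 kcal/mol; of the 267 pairs whose gap is called at B3LYP-D3(BJ)/def2-SVP, the order at B3LYP-D3(BJ)/def2-TZVP is the same in 244, the reverse in none and too close to call in 23; this pair is among those counted.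

Turning to a further pair of the class, the gap at B3LYP-D3(BJ)/def2-SVP stands for the gap at B3LYP-D3(BJ)/def2-TZVP, give or take 0.8 kcal/mol in eight cases of ten; against a gap's 0.4 kcal/mol, a barrier's own median move is 3.0 kcal/mol: twice as much or more; none of these numbers says how accurate either level is.

Here the gap moves by 0.4 kcal/mol, which is within the allowance of 0.8 kcal/mol; the pair's order, called at B3LYP-D3(BJ)/def2-SVP, comes too close to call at B3LYP-D3(BJ)/def2-TZVP.

How often such an estimate holds was counted on some computed cases of the class; for further cases it may hold less often.

Outside that comparison, on the same geometries, the more reliable ωB97M-V/def2-TZVP gives barriers of 48.5 kcal/mol for the chloro member and 49.5 kcal/mol for the 3,5-difluorophenyl member.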